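`C1CC1[N+:5](=[CH2:1])[O-:8].FC(F)(F)C[C:9]#[CH:7]>>FC(F)(F)C[C:9]1=[CH:7][O:8][N:5](C2CC2)[CH2:1]1`

`COC(=O)C[N+:5](=[CH2:1])[O-:8].FC(F)(F)C[C:9]#[CH:7]>>COC(=O)C[N:5]1[CH2:1][C:9](CC(F)(F)F)=[CH:7][O:8]1`

Read from left to right, both reactions drawn here are of one class: each is a 1,3-dipolar cycloaddition of a nitrone to an alkyne.

The cyclopropyl member and the (methoxycarbonyl)methyl member share the same reacting atoms and the same alkyne. In each nitrone, the methylene carbon C1 is double-bonded to N5, which carries a formal positive charge and is singly bonded to O8, which carries a formal negative charge. The alkyne is terminal: C7 bears a hydrogen, and C9 bears a methylene group that carries a trifluoromethyl group. In both reactions, two bonds form: C1-C9 joins the methylene end of the nitrone to the substituted alkyne carbon, and O8-C7 joins the nitrone oxygen to the terminal alkyne carbon. No bond breaks as drawn, while C1-N5 drops to a single bond and C9-C7 drops to a double bond. The one group that is changed stands on N5. In the cyclopropyl member, N5 is bonded to a carbon of a three-membered ring; in the (methoxycarbonyl)methyl member, N5 is bonded to a methylene group that carries a methyl ester. N5 forms neither of the new bonds, but it is directly bonded to C1 and O8, which do. Each product has a five-membered ring of O8, N5, C1, C9 and C7, with no formal charges, a ring double bond between C9 and C7, the trifluoromethyl-bearing methylene group on C9 and the varied group on N5.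

At 1.0 kcal/mol or less a gap counts as too close to call; the kind of energy and the level stay the same throughout: electronic energy, at B3LYP-D3(BJ)/def2-SVP; the geometries come from the gas phase for both media; for either member a barrier is the height above the separated molecules.

The cyclopropyl member comes to a barrier of 8.0 kcal/mol in the gas phase, the (methoxycarbonyl)methyl member to one of 2.8 kcal/mol; the gap is 5.2 kcal/mol, and the lower barrier is the (methoxycarbonyl)methyl member's.

In a conductor-like polarizable continuum model of toluene the calculation gives 10.0 kcal/mol for the cyclopropyl member and 5.6 kcal/mol for the (methoxycarbonyl)methyl member: the (methoxycarbonyl)methyl member has the lower barrier, by 4.4 kcal/mol.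

The barriers move by +2.0 kcal/mol for the cyclopropyl member and by +2.8 kcal/mol for the (methoxycarbonyl)methyl member between the gas phase and the conductor-like model of toluene; the gap, the (methoxycarbonyl)methyl member's barrier less the cyclopropyl member's, goes from -5.2 kcal/mol to -4.4 kcal/mol: a move of 0.8 kcal/mol.

Across 334 counted pairs of 339 reactions in this class, a barrier's move has a median size of 2.2 kcal/mol, a gap's move one of 0.2 kcal/mol, and eight of ten gaps move by no more than 0.5 kcal/mol; where the gap is called in the gas phase, in 224 pairs, the order holds in the conductor-like model of toluene in 210, turns in none and is too close to call in 14; the count takes in this pair too.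

Should a further pair of this class come up, carry the gap over from the gas phase to the conductor-like model of toluene unchanged and allow 0.5 kcal/mol, which covers eight cases of ten; a single barrier is another matter: its median move, 2.2 kcal/mol, is at least twice the gap's, 0.2 kcal/mol; these numbers leave aside how near the continuum model comes to the truth.

Here the gap moves by 0.8 kcal/mol, which is beyond the allowance of 0.5 kcal/mol; and the order stands: the lower barrier is the (methoxycarbonyl)methyl member's in the gas phase and in the conductor-like model of toluene.

How often such an estimate holds was counted on some computed cases of the class; for further cases it may hold less often.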